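`C/[N+:2]([CH2-:8])=[CH:9]\[C:1](C)=O.Br[C:6]#[CH:7]>>C[N:2]1[CH2:8][C:6](Br)=[CH:7][C@@H:9]1[C:1](C)=O`

`C/[N+:2]([CH2-:8])=[CH:9]\c1ccccc1.Br[C:6]#[CH:7]>>C[N:2]1[CH2:8][C:6](Br)=[CH:7][C@@H:9]1c1ccccc1`

Taken from left to right as drawn, the one reaction is a 1,3-dipolar cycloaddition of an azomethine ylide to an alkyne and so is the other.

The single change between the two drawings is the group on C9: an acetyl group, attached through its carbonyl carbon C1, in the acetyl member, and a phenyl group in the phenyl member. The left-hand side of each reaction holds two separate molecules. One is the azomethine ylide, in which N2 bears a methyl group and a positive formal charge and is double-bonded to C9 and single-bonded to C8, a methylene end with a negative formal charge. The other is the alkyne, with C6 and C7 joined by a triple bond, bromine on C6 and hydrogen on C7. The right-hand side of each reaction holds one molecule without formal charges, a five-membered ring of N2, C8, C6, C7 and C9. Two bonds are new on that side: C9-C7 and C8-C6. No pair of bonded atoms is parted: N2 and C9, double-bonded on the left, are single-bonded on the right, and C6 and C7, triple-bonded on the left, are double-bonded on the right. The changed group stands on both sides directly on C9, an atom whose bonds change and one end of the new bond to C7.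

A reaction energy is, for both members, the difference between the separate, relaxed molecules of the two sides, left-hand side subtracted from right-hand side; reaction energies are ranked with their signs, the more negative being the lower, and not ranked at 1.0 kcal/mol or less apart; at neither level is a structure relaxed again: reactants and products stand as optimised at B3LYP-D3(BJ)/def2-SVP; neither the kind of energy nor the medium changes: each number is an electronic reaction energy in the gas phase.

Taken at B3LYP/def2-SVP, the reaction energy is -70.5 kcal/mol in the acetyl member's case and -84.0 kcal/mol in the phenyl member's, so that the phenyl member lies 13.5 kcal/mol lower.

The acetyl member has a reaction energy of -77.5 kcal/mol at B3LYP-D3(BJ)/def2-SVP, the phenyl member one of -90.8 kcal/mol: a difference of 13.3 kcal/mol, and the phenyl member lies lower.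

Run the phenyl member's reaction forwards and the acetyl member's backwards, on paper: the energy of that exchange is the phenyl member's reaction energy less the acetyl member's.

As the level changes, the acetyl member's reaction energy shifts by -7.0 kcal/mol, the phenyl member's by -6.8 kcal/mol; that takes the difference from -13.5 kcal/mol to -13.3 kcal/mol: a change of 0.2 kcal/mol.

For this class the count runs over 545 pairs, which draw on 374 reactions: one reaction energy shifts by 7.2 kcal/mol and a pair's difference by 0.6 kcal/mol (median sizes); in eight pairs out of ten the difference changes by 1.1 kcal/mol at most; 483 pairs can be ranked at B3LYP/def2-SVP, and at B3LYP-D3(BJ)/def2-SVP the ranking is unchanged in 462, reversed in none and lost, as too close, in 21; that count includes this pair.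

If a further pair from the class is to be judged, estimate the difference at B3LYP-D3(BJ)/def2-SVP by the one at B3LYP/def2-SVP; eight times out of ten the two lie within 1.1 kcal/mol; the lower member stays the lower in 462 of 483 pairs that can be ranked; for a single reaction energy the median shift is 7.2 kcal/mol, two times the difference's 0.6 kcal/mol or more; the 1.1 kcal/mol reflects how the differences scatter, not how accurate either level is.

This pair: a change of 0.2 kcal/mol in the difference, within the 1.1 kcal/mol that covers eight pairs in ten; the ranking is the same both times: the phenyl member lies lower at B3LYP/def2-SVP and at B3LYP-D3(BJ)/def2-SVP.

How often such an estimate holds was counted on some computed cases of the class; for further cases it may hold less often.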